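When people quote the barrier for this step, which number do they actually mean?

Let us start from the drawing, before any energy comes in. `c1ccc(CC[C:8]#[CH:9])cc1.C1CO[BH:4]O1>>c1ccc(CC/[CH:8]=[CH:9]/[B:4]2OCCO2)cc1` On the left, C9 is the end carbon of the alkyne and carries one hydrogen. Its neighbour C8 carries the two-carbon chain that leads to the phenyl ring. B4 is bonded to two oxygens of a ring and carries H4. On the right, C9-B4 is a new bond and C8-H4 is a new bond, while B4-H4 is lost. As drawn, from left to right, this step is a hydroboration of an alkyne by a free monomeric borane, boron and hydrogen adding to one side over four centres.

Two questions are open now. How high is the saddle point that lies between these two ends? And what values does that height take as we go from one kind of energy to the next? A barrier is named in full only when its kind of energy and its zero are named with it.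

Here the level is ωB97M-V/def2-TZVP//B3LYP-D3(BJ)/def2-SVP in the gas phase, energies are told in electronic energy and a barrier is measured from the complex of the two partners, save where something else is named. We begin with the bare electronic energy, and the calculation gives a barrier of 36.7 kcal/mol above the complex of the two partners, in electronic energy at ωB97M-V/def2-TZVP//B3LYP-D3(BJ)/def2-SVP in the gas phase. Zero-point energy is the next kind, and this step has a barrier of 35.8 kcal/mol above the complex of the two partners, in electronic energy with zero-point energy at ωB97M-V/def2-TZVP//B3LYP-D3(BJ)/def2-SVP in the gas phase. Enthalpy comes after that, with a barrier of 34.9 kcal/mol above the complex of the two partners, in enthalpy at ωB97M-V/def2-TZVP//B3LYP-D3(BJ)/def2-SVP in the gas phase.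

The harmonic treatment gives a barrier of 37.2 kcal/mol above the complex of the two partners, in free energy (harmonic, 1 atm) at ωB97M-V/def2-TZVP//B3LYP-D3(BJ)/def2-SVP in the gas phase. Treating the low modes after Grimme gives a barrier of 36.8 kcal/mol above the complex of the two partners, in free energy (low modes after Grimme, 1 atm) at ωB97M-V/def2-TZVP//B3LYP-D3(BJ)/def2-SVP in the gas phase.

The standard state of a free energy says at which concentration each dissolved species is counted, and so which reference all its free energies share. Now take the molar standard state: the harmonic treatment gives a barrier of 37.2 kcal/mol above the complex of the two partners, in free energy (harmonic, 1 M) at ωB97M-V/def2-TZVP//B3LYP-D3(BJ)/def2-SVP in the gas phase. The low modes after Grimme, on that molar footing, give a barrier of 36.8 kcal/mol above the complex of the two partners, in free energy (low modes after Grimme, 1 M) at ωB97M-V/def2-TZVP//B3LYP-D3(BJ)/def2-SVP in the gas phase.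

Finally, where does the step lead? The step has a reaction energy that comes to -42.5 kcal/mol between the minima at the two ends of the path, in electronic energy at ωB97M-V/def2-TZVP//B3LYP-D3(BJ)/def2-SVP in the gas phase. It shows a reaction energy that comes to -44.6 kcal/mol between the minima at the two ends of the path, in electronic energy at B3LYP-D3(BJ)/def2-SVP in the gas phase.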